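Which bonds change, and between which named atoms, in the step `C[S@:3](=[O:1])[C:4](C)(C)[CH2:8]Cc1ccco1>>C[S:3][OH:1].C[C:4](C)=[CH:8]Cc1ccco1`? As drawn, from left to right, this step is a sulfoxide syn elimination.

H8-O1 has to be made, and H8-C8 and C4-S3 have to be broken. H8 passes from C8 to O1. The reactant is a single molecule, a sulfoxide whose sulfur S3 bears O1, a methyl group and C4. S3 is drawn with a defined configuration, and that stereocentre is gone in the products. C4 carries two methyl groups besides S3 and C8. C8 is a methylene carbon holding H8 and one further hydrogen, and its remaining bond goes to a second methylene group, which links it to a furan ring. Two molecules result. One is methanesulfenic acid, in which O1 is drawn singly bonded to S3 and carries the former H8, while S3 bears the methyl group. The other is an alkene, in which C8-C4 rises to a double bond, with two methyl groups on C4 and the furan-bearing methylene group on C8.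

Barriers are told in electronic energy, at B3LYP-D3(BJ)/def2-SVP; as its zero a barrier has the reactant at its lowest located minimum; a solvent model enters by single points alone, on the geometries optimised in the gas phase. For this step the calculation gives a barrier of 22.9 kcal/mol in the gas phase and of 24.8 kcal/mol in a conductor-like polarizable continuum model of acetonitrile; that makes a shift of +1.9 kcal/mol. In the class as counted, 127 steps, the shift of the barrier has +2.0 kcal/mol as its median and +0.8 kcal/mol to +3.0 kcal/mol as the span of eight in ten; this step, itself counted, lies within that span. With a further step of the class in view, the class's rule gives that step's barrier in the conductor-like model of acetonitrile as the one in the gas phase plus 2.0 kcal/mol, in most cases within 1.2 kcal/mol, the span's greatest distance from the median; the margin takes up the spread of the shift: how near a continuum model comes to a real solvent is another matter; at 1.2 kcal/mol the margin is over half of the median's 2.0 kcal/mol: the rule says which way the barrier shifts rather than how far. For the step at hand, 22.9 kcal/mol plus 2.0 kcal/mol gives 24.9 kcal/mol; the calculation in the conductor-like model of acetonitrile gives 24.8 kcal/mol, and that leaves 0.1 kcal/mol, inside the margin; with nothing added the gap would be 1.9 kcal/mol.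

How often such an estimate holds was counted on some computed cases of the class; for further cases it may hold less often.

With the geometries unchanged, a better level, ωB97M-V/def2-TZVP, gives this step a gas-phase barrier of 33.9 kcal/mol.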